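A: The forecaster had the structures, the list of bonds that change, the level and the medium, and it had no number of the calculation. The step as drawn is `C=[C:4](C)[CH:2]=[C:3]=[CH:1][NH2:8]>>C=[CH:4]C.[H]/[N:8]=[CH:1]/[C:3]#[CH:2]`.

B: What can anyone read off that drawing?

A: N8 carries H8 and sits on C1, one end of the chain of cumulated double bonds C1, C3, C2. The other end, C2, is joined to C4, which bears a methyl group and a methylene end. H8 moves from N8 to C4, so C4-H8 forms while N8-H8 and C4-C2 break. N8-C1 rises to a double bond, C1-C3 drops to a single bond and C2-C3 becomes a triple bond. The reacting atoms H8, N8, C1, C3, C2 and C4 form a ring of six atoms at the transition state. The two fragments are `C=CC` and `[H]/N=C/C#C`.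

B: What did the forecaster weigh for the barrier?

A: The forecaster reasoned that C4-C2 joins two unsaturated carbons and would be short and strong. It judged the amine hydrogen to be not especially weakly held. The forecaster thought the cumulated double bonds eager to become a triple bond. It reasoned that the nitrogen lone pair would polarise the hydrogen transfer. To the forecaster, the methyl group and the conjugation in the product would offer some stabilisation. The forecaster concluded that the cost of the bonds should outweigh all this help.

B: And where should the moving hydrogen stand at the saddle point?

A: The forecaster expected H8 roughly midway between N8 and C4, somewhat closer to the nitrogen. It reasoned that nitrogen-hydrogen bonds are shorter than carbon-hydrogen bonds. The forecaster concluded that this balanced hydrogen would make the transition state central overall.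

B: Then to the calculation. How high is the climb?

A: Unless something else is named, an energy here is an electronic energy at ωB97M-V/def2-TZVP on geometries from B3LYP-D3(BJ)/def2-SVP in the gas phase, and a barrier is counted from the minimum at the reactant end of the path. The calculation gives a barrier of 83.2 kcal/mol in electronic energy above the minimum at the reactant end of the path at ωB97M-V/def2-TZVP//B3LYP-D3(BJ)/def2-SVP in the gas phase. The blind forecast of 40.0 kcal/mol for the barrier in electronic energy above the minimum at the reactant end of the path at ωB97M-V/def2-TZVP//B3LYP-D3(BJ)/def2-SVP in the gas phase was 43.2 kcal/mol too low.

B: And the energy of the whole step?

A: For the two ends of the path there is a reaction energy of 26.9 kcal/mol in electronic energy between the minima at the two ends of the path at ωB97M-V/def2-TZVP//B3LYP-D3(BJ)/def2-SVP in the gas phase.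

B: What does the saddle point look like in its motion?

A: It has a single imaginary frequency of 938i cm-1. Of the stretching of the three forming and breaking bonds in the imaginary mode, N8-H8 makes up 53%. In the same mode, of the stretching of the three forming and breaking bonds in the imaginary mode, C4-H8 makes up 45%. The remaining entry is this one: of the stretching of the three forming and breaking bonds in the imaginary mode, C4-C2 makes up 2%.

B: Take the distances one at a time, beginning with the new bond to carbon.

A: The optimised structures have C4-H8 measuring 1.10 Å at the product end of the path and C4-H8 measuring 1.25 Å at the transition state. The forecast of 1.45 Å for C4-H8 was 0.20 Å too long.

B: Now the nitrogen side of the moving hydrogen.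

A: Here the path has N8-H8 measuring 1.02 Å at the reactant end of the path and then N8-H8 measuring 1.51 Å at the transition state. The forecast of 1.30 Å for N8-H8 was 0.21 Å too short.

B: What about the carbon skeleton?

A: The breaking bond there has C4-C2 measuring 1.49 Å at the reactant end of the path and then C4-C2 measuring 1.72 Å at the transition state. Charges are IAO charges and bond orders are Wiberg bond orders in the IAO basis, at B3LYP-D3(BJ)/def2-SVP.

B: How far has each bond come, then?

A: The saddle point carries C4-H8 with a bond order of 0.57 at the transition state, N8-H8 with a bond order of 0.31 and C4-C2 with a bond order of 0.69. Of the two breaking bonds, the bond order of N8-H8 at the transition state, 0.31, is smaller than that of C4-C2, 0.69. Around the ring stand N8-C1 with a bond order of 1.61 at the transition state, C1-C3 with a bond order of 1.32 and C2-C3 with a bond order of 2.15. Measured against the whole change, C4-H8 stands at 62% of its change in bond order, and N8-H8 stands at 67% of its change in bond order. For the carbon skeleton, C4-C2 stands at 35% of its change in bond order.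

B: Does the path break into parts?

A: The path runs in one stage. Along the path C4-C2 lags behind C4-H8, and along the path N8-H8 and C4-H8 change together.

B: And the position of the saddle point on that path?

A: The three forming and breaking bonds have made 55% of their change in bond order on average at the transition state. As for that position, the blind forecast that the transition state would be central holds: the saddle point is central.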